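I start with the bonds in `C=C/[CH:1]=[N+:7](/C)[CH2-:4].C/[CH:3]=[CH:8]\OC(F)(F)F>>C=C[C@H:1]1[N:7](C)[CH2:4][C@H:8](OC(F)(F)F)[C@@H:3]1C`: C1-C3 forms and C4-C8 forms. The step drawn here, read from left to right, is a 1,3-dipolar cycloaddition of an azomethine ylide to an alkene. Partner A is `C=C/[CH:1]=[N+:7](\[CH2-:4])C`, which bears C1, C4 and N7, and partner B is `C/[CH:3]=[CH:8]\OC(F)(F)F`, which bears C3 and C8.

Now the bonds already there. C1-N7 drops to a single bond. C3-C8 drops to a single bond. N7-C4 is drawn single on both sides, so I give it no change yet and ask about it at the saddle point.

Next, the groups. C1 carries the vinyl group and N7 a methyl group, while C4 is a methylene end. C3 carries a methyl group and C8 the trifluoromethoxy group. The product `C=C[C@@H]1[C@@H](C)[C@@H](OC(F)(F)F)CN1C` holds a five-membered ring with one nitrogen in it.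

That leaves me with four questions. How far apart are the reacting carbons at the transition state? How far has each bond come? Which partner gives electrons? What does the bending cost?

I take the geometry now. The optimised saddle point has lengths of 2.52 Å for C1-C3 and 2.27 Å for C4-C8 at the transition state. In the product I find C1-C3 at 1.54 Å at the product end of the path and C4-C8 at 1.53 Å.

On to the bonding. For this part, charges are IAO charges and bond orders are Wiberg bond orders in the IAO basis, at B3LYP-D3(BJ)/def2-SVP. The new bonds stand at a C1-C3 bond order of 0.24 at the transition state and a C4-C8 bond order of 0.32. The two forming bonds have made 28% of their change in bond order on average. The bonds of the two partners come out with a C1-N7 bond order of 1.27, a C3-C8 bond order of 1.58 and an N7-C4 bond order of 1.31.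

How evenly do the new bonds grow? The calculation has a synchronicity of 0.87 at the transition state. The path runs in one stage. Where on the path am I? This is an early transition state.

Now the electrons. On partner A, I see -0.35 e on C4 at the reactant end of the path and -0.25 e on C4 at the transition state. On partner B, I see -0.14 e on C3 at the reactant end of the path and -0.18 e on C3 at the transition state.

Energies come next. The level is ωB97M-V/def2-TZVP//B3LYP-D3(BJ)/def2-SVP in the gas phase, the energies are given in electronic energy and a barrier is counted from the complex of the two partners, unless something else is named. I ask about the bending. The electronic distortion energy of partner A at B3LYP-D3(BJ)/def2-SVP in the gas phase, 8.8 kcal/mol, and that of partner B, 9.1 kcal/mol, are about the same. Once bent, the partners meet with an electronic interaction energy of -17.6 kcal/mol between the two distorted partners at the transition state at B3LYP-D3(BJ)/def2-SVP in the gas phase.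

How high is the step? I get a barrier of 10.2 kcal/mol at ωB97M-V/def2-TZVP//B3LYP-D3(BJ)/def2-SVP in the gas phase, in electronic energy, above the complex of the two partners. Where does it end? The ring closes with a reaction energy of -62.8 kcal/mol at ωB97M-V/def2-TZVP//B3LYP-D3(BJ)/def2-SVP in the gas phase, in electronic energy, between the minima at the two ends of the path.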